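Let us start with the bonds: which have to be made and which have to be broken in `COC(=O)C[C:2]1=[C:7](C(=O)OC)[C@H:8]2O[C@@H:4]1[CH:6]=[CH:5]2>>COC(=O)C[C:2]#[C:7]C(=O)OC.o1[cH:8][cH:5][cH:6][cH:4]1`? Two bonds break, C8-C7 and C4-C2. No two atoms that stand apart in the reactant end up bonded, so nothing has to be made between separate atoms; what you see instead is a reshuffling among the bonds that stay. C5-C6 drops to a single bond. C8-C5 rises to a double bond, and so does C6-C4. C2-C7, drawn double on the left, is drawn triple on the right.

Now read the left-hand structure for yourself. What holds it together? The ring oxygen bridges C8 and C4, C7 bears an ester group, and C2 bears a methylene group that carries the second ester. On the right, the ring made of the oxygen, C8, C5, C6 and C4 stands alone as the furan, and C2 and C7 sit in the open-chain alkyne. As drawn, from left to right, this step is a retro-Diels-Alder loss of an alkyne from a 7-oxanorbornadiene to a furan.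

What do you want to know about this step? How high is its saddle point, what is the reaction energy, and how far does each number differ from one level to the next?

Where do the structures come from? The saddle point and the minima on both sides were optimised at B3LYP-D3(BJ)/def2-SVP, and every other level you will meet here is a single point on those geometries. The level is B3LYP-D3(BJ)/def2-SVP in the gas phase and the energies are given in electronic energy, unless something else is named; a barrier is counted from the reactant at its lowest located minimum.

How high is the saddle point, then? The calculation finds a barrier in electronic energy above the reactant at its lowest located minimum at B3LYP-D3(BJ)/def2-SVP in the gas phase that comes to 39.1 kcal/mol. And the balance of the whole step? Here you get a reaction energy in electronic energy between the separate, relaxed molecules of the two sides at B3LYP-D3(BJ)/def2-SVP in the gas phase that comes to 22.5 kcal/mol.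

Now stay on those geometries. What do you read for the saddle point next? You have a barrier in electronic energy above the reactant at its lowest located minimum at ωB97X-D/def2-SVP//B3LYP-D3(BJ)/def2-SVP in the gas phase that comes to 46.4 kcal/mol. Beside it stands a reaction energy in electronic energy between the separate, relaxed molecules of the two sides at ωB97X-D/def2-SVP//B3LYP-D3(BJ)/def2-SVP in the gas phase that comes to 26.9 kcal/mol. How large is the shift? In electronic energy in the gas phase, the change from B3LYP-D3(BJ)/def2-SVP to ωB97X-D/def2-SVP//B3LYP-D3(BJ)/def2-SVP raises the barrier, counted from the reactant at its lowest located minimum, by 7.4 kcal/mol.

Take the next basis set: for the saddle point you find a barrier in electronic energy above the reactant at its lowest located minimum at ωB97X-D/def2-TZVP//B3LYP-D3(BJ)/def2-SVP in the gas phase that comes to 44.2 kcal/mol. The two sides of the step come with a reaction energy in electronic energy between the separate, relaxed molecules of the two sides at ωB97X-D/def2-TZVP//B3LYP-D3(BJ)/def2-SVP in the gas phase that comes to 21.2 kcal/mol. And the shift? In electronic energy in the gas phase, the change from B3LYP-D3(BJ)/def2-SVP to ωB97X-D/def2-TZVP//B3LYP-D3(BJ)/def2-SVP raises the barrier, counted from the reactant at its lowest located minimum, by 5.1 kcal/mol.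

One level remains, and its entry for the saddle point is a barrier in electronic energy above the reactant at its lowest located minimum at ωB97X-D/6-311+G(d,p)//B3LYP-D3(BJ)/def2-SVP in the gas phase that comes to 45.0 kcal/mol. For the two sides you have a reaction energy in electronic energy between the separate, relaxed molecules of the two sides at ωB97X-D/6-311+G(d,p)//B3LYP-D3(BJ)/def2-SVP in the gas phase that comes to 23.8 kcal/mol. What is the shift this time? In electronic energy in the gas phase, the change from B3LYP-D3(BJ)/def2-SVP to ωB97X-D/6-311+G(d,p)//B3LYP-D3(BJ)/def2-SVP raises the barrier, counted from the reactant at its lowest located minimum, by 5.9 kcal/mol.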